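Which bonds have to be made, and which broken, on the way from left to right in `[CH2:6]=[N+:5]=[N-:3].CC(C)N(C)[C:1]#[N:7]>>CC(C)N(C)[C:1]1=[N:7][N:3]=[N:5][CH2:6]1`?

Two bonds have to be made, C6-C1 and N3-N7, and nothing on the left comes apart outright.

The step drawn here, read from left to right, is a 1,3-dipolar cycloaddition of a diazo compound to a nitrile.

The left side holds two molecules. One is diazomethane, a chain of three atoms: C6 carries two hydrogens and is double-bonded to N5, which bears the formal positive charge, and N5 is double-bonded to N3, which bears the formal negative charge. The other is the nitrile, in which C1 is triple-bonded to N7 and has one further bond, to an amine nitrogen carrying a methyl group and an isopropyl group. N3 and N7 are bare chain ends, with no hydrogen and no group on them.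

The right side holds one molecule with no formal charges, built on a five-membered ring of three nitrogens and two carbons. The new C6-C1 bond joins the methylene carbon to the carbon bearing the amine nitrogen. The new N3-N7 bond joins the two bare ends. C6-N5 drops to a single bond. C1-N7, triple on the left, is a double bond on the right.

One set of geometries, optimised at B3LYP-D3(BJ)/def2-SVP, serves both levels; by reaction energy is meant the difference between the separate, relaxed molecules of the two sides; the comparison is of electronic energies in the gas phase.

At B3LYP/def2-SVP this step's reaction energy is -18.2 kcal/mol; at B3LYP-D3(BJ)/def2-SVP it is -23.2 kcal/mol, a shift of -5.0 kcal/mol.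

Over 63 counted steps of this class, the median shift is -6.5 kcal/mol and eight of ten fall between -8.5 kcal/mol and -5.0 kcal/mol; this step, one of those counted, lies at the upper end of that span.

On a further step of the class, its reaction energy at B3LYP/def2-SVP less 6.5 kcal/mol stands for the one at B3LYP-D3(BJ)/def2-SVP, with a margin of 2.0 kcal/mol (how far that span reaches from its median); it is the shift's spread that the margin measures: how near either level comes to the true value is another matter.

For this step the rule yields -18.2 kcal/mol less 6.5 kcal/mol, that is -24.7 kcal/mol; the calculation at B3LYP-D3(BJ)/def2-SVP has -23.2 kcal/mol; the difference, 1.5 kcal/mol, is inside the margin.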